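`C[C:8](=[O:7])[C@@H:5](c1ccncc1)[SiH3:3]>>C/[C:8]([O:7][SiH3:3])=[CH:5]\c1ccncc1`

`C[C:8](=[O:7])[C@H:5](C(F)F)[SiH3:3]>>C/[C:8]([O:7][SiH3:3])=[CH:5]\C(F)F`

One class holds both reactions shown: taken from left to right as drawn, either one is a 1,3-shift of a silyl group from carbon to oxygen.

The 4-pyridyl member and the difluoromethyl member turn on the same four atoms, Si3, C5, C8 and O7, and on the same change among them. The left-hand side of each reaction is a ketone: O7 is doubly bonded to C8, and C8 is joined to C5, which carries the silyl group through Si3, one hydrogen and the varied group. The right-hand side of each reaction is a silyl enol ether. Its new bond is Si3-O7, and Si3-C5 is gone. C8-O7 drops to a single bond, and C5-C8 rises to a double bond. The one group that is changed stands on C5. In the 4-pyridyl member it is a pyridine ring, attached through the ring carbon opposite the ring nitrogen. In the difluoromethyl member it is a carbon bearing two fluorines and one hydrogen. On the left-hand side this group sits directly on C5, an atom whose bonds change, and next to C8. On the right-hand side it again sits directly on C5, now a carbon of the double bond to C8, and next to C8 in the same way.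

Right-hand side less left-hand side, taken between the reactant and the product, each at its lowest located minimum: that is either member's reaction energy; reactants and products keep the structures optimised at B3LYP-D3(BJ)/def2-SVP, where their harmonic frequencies are computed as well; two reaction energies within 1.0 kcal/mol of each other are too close to call; otherwise the more negative one is named as the lower; the reaction energies compared come from the single level B3LYP-D3(BJ)/def2-SVP, for the gas phase; in the free energies the temperature is 298.15 K and each molecule is an ideal gas at 1 atm.

For the reaction energy in electronic energy the calculation returns -8.5 kcal/mol for the 4-pyridyl member and -5.1 kcal/mol for the difluoromethyl member, so that the 4-pyridyl member lies 3.4 kcal/mol lower.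

The reaction energies in free energy are -7.4 kcal/mol (the 4-pyridyl member) and -4.9 kcal/mol (the difluoromethyl member); the 4-pyridyl member's reaction energy is the lower of the two, by 2.5 kcal/mol.

On paper, the difluoromethyl member's reaction forwards and the 4-pyridyl member's backwards add up to an exchange, whose energy is the difluoromethyl member's reaction energy less the 4-pyridyl member's.

On going from electronic energy to free energy the reaction energy of the 4-pyridyl member shifts by +1.1 kcal/mol, the one of the difluoromethyl member by +0.2 kcal/mol; with its sign, the difference is +3.4 kcal/mol before and +2.5 kcal/mol after the change, 0.9 kcal/mol apart.

For this class the count runs over 196 pairs, which draw on 185 reactions: a reaction energy shifts by 0.5 kcal/mol in the median, a difference by 0.6 kcal/mol (sizes only); eight in ten differences change by 1.2 kcal/mol at most; 145 pairs can be ranked in electronic energy, and in free energy the ranking is unchanged in 136, reversed in none and lost, as too close, in 9; this pair was itself counted.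

Looking ahead to the next pair of this class, no correction is applied: the difference in electronic energy is taken over in free energy, and eight times out of ten that misses by 1.2 kcal/mol or less; the ranking is kept in 136 of 145 ranked pairs; for a single reaction energy the median shift, 0.5 kcal/mol, is not above the 0.6 kcal/mol by which a difference changes; what is measured is the change of the kind of energy, not the error of the harmonic treatment.

This pair's own difference changes by 0.9 kcal/mol between the two settings, within the rule's 1.2 kcal/mol; and the 4-pyridyl member keeps the lower reaction energy from electronic energy to free energy.

How often such an estimate holds was counted on some computed cases of the class; for further cases it may hold less often.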